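Both molecules are built on the same frame. In the ethyl member, `CC[C:7]1=[C:5](OC)[C@H:3]2CC[C@@H:9]1[C:1]2=[O:8]`, a six-membered ring holds C3, C5, C7, C9 and two methylene carbons, and the carbonyl carbon C1 is bonded to both C3 and C9. A methoxy group sits on C5, next to C3, and an ethyl group sits on C7, next to C9. In the methoxycarbonyloxy member, `COC(=O)O[C:7]1=[C:5](OC)[C@@H:3]2CC[C@H:9]1[C:1]2=[O:8]`, C7 carries a methoxycarbonyloxy group in place of the ethyl group, and the rest of the skeleton bears the same groups.

The reaction, drawn for the ethyl member, is `CC[C:7]1=[C:5](OC)[C@H:3]2CC[C@@H:9]1[C:1]2=[O:8]>>CC[C:7]1=[CH:9]CC[CH:3]=[C:5]1OC.[C-:1]#[O+:8]`. C3-C1 and C9-C1 break, C1 leaves with O8 as carbon monoxide, and a cyclohexadiene ring remains. In that ring C3-C5 rises to a double bond, C7-C9 rises to a double bond, and C5-C7 drops to a single bond; in the carbon monoxide, C1-O8 rises to a triple bond. The methoxycarbonyloxy member is drawn with the same bond changes. The group that varies stands on C7, an atom that keeps all its drawn neighbours, one bond away from C9, an atom that loses C1.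

What does this swap do to the barrier, and what does it do at the transition state? Energies are given in electronic energy at ωB97M-V/def2-TZVP//B3LYP-D3(BJ)/def2-SVP in the gas phase and a barrier is counted from the reactant at its lowest located minimum, unless something else is named. For the swap on C7, from the ethyl member to the methoxycarbonyloxy member the barrier in electronic energy above the reactant at its lowest located minimum at ωB97M-V/def2-TZVP//B3LYP-D3(BJ)/def2-SVP in the gas phase goes up by 2.2 kcal/mol, from 37.0 kcal/mol to 39.2 kcal/mol.

Now the transition states, taken bond by bond. Charges are IAO charges and bond orders are Wiberg bond orders in the IAO basis, at B3LYP-D3(BJ)/def2-SVP. C9-C1 is the breaking bond beside the varied group, and C3-C1 is the breaking bond beside the methoxy group on C5. Does either one stand apart in the ethyl member? C3-C1 and C9-C1 are about equally far along at the transition state of the ethyl member. And with the methoxycarbonyloxy group on C7? C3-C1 and C9-C1 are about equally far along at the transition state of the methoxycarbonyloxy member.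

Where on the path do the two saddle points sit? The transition state is central in both members. Then the atoms that lose their bonds: C3, C9 and the departing C1. How do their charges compare, and how evenly do the two bonds go? The two members are about the same in the mean share of their change in bond order that the two breaking bonds have made, the charge on C3, the charge on C9, the charge on C1 and the synchronicity, all at the transition state.

Where does the step end, once carbon monoxide and the ring have parted? The reaction energy in electronic energy between the separate, relaxed molecules of the two sides at ωB97M-V/def2-TZVP//B3LYP-D3(BJ)/def2-SVP in the gas phase for the ethyl member, 4.5 kcal/mol, and that for the methoxycarbonyloxy member, 4.5 kcal/mol, are about the same. Last comes the method behind the geometries, where the barrier in electronic energy above the reactant at its lowest located minimum at B3LYP-D3(BJ)/def2-SVP in the gas phase for the ethyl member, 33.4 kcal/mol, is lower than that for the methoxycarbonyloxy member, 36.8 kcal/mol.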